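The reactant `C1CC1[C@@H]1C[C@H:3]2[N:6]=[N:8][C@@H:1]1[CH:5]=[N:7]2` is a cage with two bridgeheads, C1 and C3. Three bridges join them. One is the pair N8 and N6, drawn with a double bond. Another is the pair C5 and N7, also drawn with a double bond. The third is saturated: next to C1 sits the carbon that bears the cyclopropyl group, and next to C3 sits a methylene group.

What must change in these atoms? The step is drawn as `C1CC1[C@@H]1C[C@H:3]2[N:6]=[N:8][C@@H:1]1[CH:5]=[N:7]2>>C1CC1[C@@H]1C[CH:3]=[N:7][CH:5]=[CH:1]1.[N:8]#[N:6]`. As drawn, from left to right, this step is a retro-Diels-Alder loss of dinitrogen from the bicyclic adduct of an azine and an alkene. C1-N8 and N6-C3 break, and N8-N6 goes from a double to a triple bond in `N#N`. N7-C5 drops to a single bond, while C1-C5 and C3-N7 each rise to a double bond. This leaves the ring `C1=C[C@H](C2CC2)CC=N1`, with the cyclopropyl group still in place.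

How easy should this be? From the structures, the loss of dinitrogen should be easy, given a leaving molecule of exceptional stability and a ring that can become conjugated on the way. The forecaster expected the carbon-nitrogen double bond in the accepting bridge to weaken that help slightly. For the reaction energy, the new triple bond, the opening of the cage and the new conjugation should all push the same way. The only cost should be two carbon-nitrogen single bonds.

How high is the barrier, then? What follows is electronic energy at ωB97M-V/def2-TZVP on geometries from B3LYP-D3(BJ)/def2-SVP in the gas phase wherever nothing else is named, with each barrier counted from the reactant at its lowest located minimum. The step has a barrier of 11.4 kcal/mol in electronic energy above the reactant at its lowest located minimum at ωB97M-V/def2-TZVP//B3LYP-D3(BJ)/def2-SVP in the gas phase. The blind forecast of 24.0 kcal/mol for the barrier in electronic energy above the reactant at its lowest located minimum at ωB97M-V/def2-TZVP//B3LYP-D3(BJ)/def2-SVP in the gas phase came out 12.6 kcal/mol too high.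

What do the vibrations do to that figure? The next entry is a barrier of 9.4 kcal/mol in electronic energy with zero-point energy above the reactant at its lowest located minimum at ωB97M-V/def2-TZVP//B3LYP-D3(BJ)/def2-SVP in the gas phase. Beside it stands a barrier of 9.7 kcal/mol in enthalpy above the reactant at its lowest located minimum at ωB97M-V/def2-TZVP//B3LYP-D3(BJ)/def2-SVP in the gas phase. Then comes a barrier of 9.1 kcal/mol in free energy (harmonic, 1 atm) above the reactant at its lowest located minimum at ωB97M-V/def2-TZVP//B3LYP-D3(BJ)/def2-SVP in the gas phase. Handling the soft modes another way gives a barrier of 9.2 kcal/mol in free energy (low modes after Grimme, 1 atm) above the reactant at its lowest located minimum at ωB97M-V/def2-TZVP//B3LYP-D3(BJ)/def2-SVP in the gas phase.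

Which standard state applies? A standard state names the pressure or concentration that a free energy refers to, a fixed pressure for a gas and a fixed molar concentration for a dissolved species. The change of state gives a barrier of 9.1 kcal/mol in free energy (harmonic, 1 M) above the reactant at its lowest located minimum at ωB97M-V/def2-TZVP//B3LYP-D3(BJ)/def2-SVP in the gas phase. With the soft modes handled the other way, the figure is a barrier of 9.2 kcal/mol in free energy (low modes after Grimme, 1 M) above the reactant at its lowest located minimum at ωB97M-V/def2-TZVP//B3LYP-D3(BJ)/def2-SVP in the gas phase.

Does the starting point of the count matter? The path offers a starting point of its own, the minimum at its reactant end. There the climb comes to a barrier of 11.4 kcal/mol in electronic energy above the minimum at the reactant end of the path at ωB97M-V/def2-TZVP//B3LYP-D3(BJ)/def2-SVP in the gas phase.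

Where does the step lead? The calculation gives a reaction energy of -34.3 kcal/mol in electronic energy between the minima at the two ends of the path at ωB97M-V/def2-TZVP//B3LYP-D3(BJ)/def2-SVP in the gas phase. Beside it stands a reaction energy of -32.2 kcal/mol in electronic energy between the minima at the two ends of the path at B3LYP-D3(BJ)/def2-SVP in the gas phase. The remaining figure is a reaction energy of -32.8 kcal/mol in electronic energy between the separate, relaxed molecules of the two sides at ωB97M-V/def2-TZVP//B3LYP-D3(BJ)/def2-SVP in the gas phase. The blind forecast of -50.0 kcal/mol for the reaction energy in electronic energy between the separate, relaxed molecules of the two sides at ωB97M-V/def2-TZVP//B3LYP-D3(BJ)/def2-SVP in the gas phase came out 17.2 kcal/mol too low.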